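`FC(F)(F)[CH2:3]/[CH:11]=[CH:2]\[CH:8]=[CH:1]/[CH:5]=[CH2:6]>>FC(F)(F)/[CH:3]=[CH:11]/[CH:2]=[CH:8]\[CH:1]=[CH:5]/[CH3:6]`

`Fc1ccc([CH2:3]/[CH:11]=[CH:2]\[CH:8]=[CH:1]/[CH:5]=[CH2:6])cc1>>Fc1ccc(/[CH:3]=[CH:11]/[CH:2]=[CH:8]\[CH:1]=[CH:5]/[CH3:6])cc1`

One class holds both reactions shown: taken from left to right as drawn, either one is a [1,7]-sigmatropic hydrogen shift.

One swap separates the two drawings: the group on C3 is trifluoromethyl in the trifluoromethyl member and 4-fluorophenyl in the 4-fluorophenyl member. In the trifluoromethyl member, the carbon carrying the three fluorines is bonded directly to C3. In the 4-fluorophenyl member, a ring carbon is bonded to C3, and the fluorine stands on the ring carbon opposite it.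

Now the two sides, same for both members. The open chain runs C3, C11, C2, C8, C1, C5, C6. On the left-hand side, C3 is a saturated carbon carrying the group, H3 and one further hydrogen, and C6 is a methylene end. On the right-hand side, C6 is a methyl end carrying the former H3, and C3 is a double-bond carbon carrying the group and one hydrogen.

Bond changes, once: H3-C6 forms and H3-C3 breaks. C3-C11, C2-C8 and C1-C5 each rise to a double bond. C11-C2, C8-C1 and C5-C6 each drop to a single bond.

Where the group sits: on C3 on both sides, so directly on an atom whose bonds change, at the opposite end of the chain from C6.

The reaction energies compared are electronic ones, from the single level B3LYP-D3(BJ)/def2-SVP; the same structures, those optimised in the gas phase, are used in both media; a reaction energy is, for both members, the difference between the reactant and the product, each at its lowest located minimum, left-hand side subtracted from right-hand side; lower means further towards the negative; at 1.0 kcal/mol or less apart, two reaction energies are too close to call.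

For the reaction energy in the gas phase the calculation returns -1.2 kcal/mol for the trifluoromethyl member and -7.8 kcal/mol for the 4-fluorophenyl member; the two differ by 6.6 kcal/mol, with the 4-fluorophenyl member the lower.

Taken in a conductor-like polarizable continuum model of toluene, the reaction energy is -0.9 kcal/mol in the trifluoromethyl member's case and -7.9 kcal/mol in the 4-fluorophenyl member's: a difference of 7.0 kcal/mol, and the 4-fluorophenyl member lies lower.

Subtracting the trifluoromethyl member's reaction energy from the 4-fluorophenyl member's gives the energy of a formal exchange: the 4-fluorophenyl member's reaction forwards, the trifluoromethyl member's backwards.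

The shifts from the gas phase to the conductor-like model of toluene are +0.3 kcal/mol (the trifluoromethyl member) and -0.1 kcal/mol (the 4-fluorophenyl member); that takes the difference from -6.6 kcal/mol to -7.0 kcal/mol: a change of 0.4 kcal/mol.

Within the class (140 counted pairs from 63 reactions), the median sizes are 0.1 kcal/mol for the shift of a reaction energy and 0.1 kcal/mol for the change of a difference; in eight pairs out of ten the change stays at 0.3 kcal/mol or less; a lower member can be named in the gas phase in 90 pairs: in the conductor-like model of toluene the same member is lower in 88, the other in none, and the call is too close in 2; that count includes this pair.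

Looking ahead to the next pair of this class, carry the difference in the gas phase over unchanged; eight times out of ten the difference in the conductor-like model of toluene lies within 0.3 kcal/mol of that; the lower member stays the lower in 88 of 90 pairs that can be ranked; for a single reaction energy the median shift, 0.1 kcal/mol, is not above the 0.1 kcal/mol by which a difference changes; the 0.3 kcal/mol reflects how the differences scatter, not how accurate the continuum model is.

This pair: a change of 0.4 kcal/mol in the difference, outside the 0.3 kcal/mol that covers eight pairs in ten; and the 4-fluorophenyl member keeps the lower reaction energy from the gas phase to the conductor-like model of toluene.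

How often such an estimate holds was counted on some computed cases of the class; for further cases it may hold less often.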